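Two bonds have to break in `COC(=O)[C@@:1]12[C@H](Br)[C@@H](C)[C@@H:3]([CH:7]=[CH:9]1)[O:2][C:4]2=O>>COC(=O)[C:1]1=[CH:9][CH:7]=[CH:3][C@H](C)[C@H]1Br.O=[C:4]=[O:2]`: C1-C4 and C3-O2 are lost, and the atoms C4 and O2 leave, with the carbonyl oxygen on C4, as carbon dioxide. No bond forms between atoms that were separate in the reactant. That reactant is built on a six-membered carbon ring of C1, C9, C7, C3 and two unlabelled carbons, with a double bond between C7 and C9. A lactone link of the carbonyl carbon C4 and the oxygen O2 joins C1 to C3 across this ring. C1 is a quaternary carbon: it bears a methyl ester group and is bonded to C9, to C4 and to a ring carbon carrying bromine. That ring carbon is bonded to a second one carrying a methyl group, and this second carbon is bonded to C3, which also carries one hydrogen. C7 and C9 each bear one hydrogen. In the six-membered ring that remains, C1-C9 rises to a double bond, C7-C3 rises to a double bond and C9-C7 drops to a single bond, which gives a diene with the ester group at C1 and a hydrogen at C3 at its ends. In the departing molecule O2-C4 rises to a double bond. Of this reaction's class 42 reactions are computed by us and summarised on a card (the numbers of one class's reactions, counted together); each is, as drawn, a retro-Diels-Alder loss of carbon dioxide from the bicyclic adduct of a 2-pyrone and an alkene; they all start from the adduct of a 2-pyrone and an (E)-1,2-disubstituted alkene. The level is ωB97M-V/def2-TZVP//B3LYP-D3(BJ)/def2-SVP in the gas phase, the energies are electronic, and a barrier counts from the minimum at the reactant end of the path. The card's barriers: median 38.3 kcal/mol; eight in ten from 35.5 kcal/mol to 39.2 kcal/mol. For a member left out, the estimate by the others' median lies 1.2 kcal/mol from its calculated barrier on the mean; it comes within two kcal/mol for 76% of the members. The card's estimate for this reaction, made without it, comes to 38.3 kcal/mol. This reaction's calculated barrier is 35.1 kcal/mol. This barrier lies under the lower end of the span in which eight of ten of the card's barriers lie. At 3.2 kcal/mol too high, the estimate's miss is larger than the card's mean error of 1.2 kcal/mol. At the saddle point, for C1-C4 the card's middle eight tenths run from 1.77 Å to 1.89 Å, the card's estimate is 1.79 Å, the calculated length 1.86 Å; for C3-O2 the card's middle eight tenths run from 2.08 Å to 2.22 Å, the card's estimate is 2.18 Å, the calculated length 2.09 Å.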